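Notes on this step, starting from the groups on the reacting atoms as drawn: `C[CH:7]([NH:9][CH:4]1CN1)[CH3:8]>>C/[CH:7]=[NH+:9]/[C-:4]1CN1.[CH4:8]`. By its class are meant the steps of two public data sets, computed anew, that share its pattern of bonds formed, broken and changed in order between the same elements.

The reactant `C[CH:7]([CH3:8])[NH:9][CH:4]1CN1` is a single neutral molecule, an aziridine with an amino nitrogen on one ring carbon. The ring has three atoms: C4, a methylene carbon, and a ring nitrogen that carries one hydrogen. C4 is the substituted ring carbon, and it bears H4 and the nitrogen N9 outside the ring. N9 carries one hydrogen and links C4 to C7. C7 is the methine carbon of an isopropyl group: it bears one hydrogen and two methyl groups, one labelled C8 and the other unlabelled. The reacting atoms therefore make up a chain, H4 on C4, C4 on N9, N9 on C7, C7 on C8, with the former H4 and C8 as its two ends.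

Two bonds break in this step: C4-H4 and C7-C8. One bond forms: C8-H4. So H4 passes from the ring carbon to the methyl carbon C8, and that methyl group leaves as methane, `C`. C7-N9 rises to a double bond. None of the ring bonds is among those that change.

One molecule goes in and two come out. The other product, `C/[CH:7]=[NH+:9]/[C-:4]1CN1`, has the new double bond between C7 and N9. C7 now bears one methyl group and one hydrogen, N9 bears a formal positive charge, and C4 bears a formal negative charge and has no hydrogen.

Electronic energies in the gas phase, barriers from the minimum at the reactant end of the path; both levels on geometries from B3LYP-D3(BJ)/def2-SVP. 78.1 kcal/mol at B3LYP/def2-SVP, 78.0 kcal/mol at B3LYP-D3(BJ)/def2-SVP: this step's barrier moves by -0.1 kcal/mol between the two. Its class, 48 steps computed alike, has a median of -0.2 kcal/mol for that change, with eight of ten from -0.7 kcal/mol to +0.2 kcal/mol: this step lies inside that span. Between B3LYP/def2-SVP and B3LYP-D3(BJ)/def2-SVP the class's median move is small, -0.2 kcal/mol: on a next step of this class computed alike it is the allowance that counts: 0.5 kcal/mol around the barrier at B3LYP/def2-SVP with the median added, as in eight of ten or more of these steps. This step's own sum, 77.9 kcal/mol, misses its barrier at B3LYP-D3(BJ)/def2-SVP by 0.1 kcal/mol: within the allowance; taken as it is, the barrier at B3LYP/def2-SVP misses that at B3LYP-D3(BJ)/def2-SVP by 0.1 kcal/mol; this step is itself among the 48 steps counted. On the same geometries the more reliable ωB97M-V/def2-TZVP gives this step a barrier of 86.5 kcal/mol.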